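We start at the board with the bonds that change: `C=[C:6](OC(=O)O)[CH2:5][OH:1]>>[H]/[O+:1]=[C-:5]/[H].C=[CH:6]OC(=O)O`. As drawn, an allylic alcohol bearing a carbonic acid monoester on its inner vinyl carbon falls apart into a hydroxycarbene fragment and a vinyl ester of carbonic acid. C6-H5 forms, C5-H5 breaks and C5-C6 breaks, a hydrogen crossing from the carbinol carbon to its vinylic neighbour. For the far side of the C5-C6 cleavage, where the path ends, the product molecules lie side by side in one complex.

In the order reactant end of the path, transition state, product end, the bonds that change have these Wiberg orders (IAO basis, at B3LYP-D3(BJ)/def2-SVP): C6-H5 0.00, 0.28, 0.88; C5-H5 0.93, 0.65, 0.05; C5-C6 0.99, 0.37, 0.03; C5-O1 1.00, 1.47, 1.58. Over the bonds that form or break (C6-H5, C5-H5 and C5-C6), and not over those that only change their order, the synchronicity at the transition state comes to 0.74; at 1 all of them would have gone through the same share of their change in bond order.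

The IAO charges on the named atoms, at B3LYP-D3(BJ)/def2-SVP, in e, again at the reactant end of the path, the transition state and the product end: O1 -0.54, -0.35, -0.34; C5 -0.05, -0.01, -0.17; H5 0.11, 0.17, 0.17; C6 0.18, -0.09, 0.04. C6 is the inner vinyl carbon, holding the terminal methylene, the ester oxygen and, at the start, the hydroxymethyl group; of the three places it is at the transition state that C6 is most negative: by 0.27 e against the reactant end of the path, by 0.13 e against the product end. O1 is the hydroxyl oxygen, attached to C5 and to its own hydrogen throughout, and the largest shift toward positive charge among the named atoms on the way to the transition state is O1's: 0.19 e. Taken together, the named atoms bear less charge, whatever its sign, at the transition state than at either end of the path. The Wiberg orders of an atom's own changing bonds, summed at the reactant end of the path, then at the transition state, then at the product end: C6 (C6-H5 and C5-C6): 0.99, 0.65, 0.91, with its lowest value at the transition state. Of every 100 named atoms, in the steps computed for this set as this one was, that have two or more changing bonds and are more negative at the transition state than at either end of the path, the sum of these bonds' orders is lowest at the transition state, by 0.10 or more against both ends, in 95, neither lowest nor highest by that much in 5, and highest in 0; C6 is one of the 95 with the lowest sum at the transition state.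

For this step at the carbinol carbon and the vinyl group, we write down what the calculation gives, an 89.8 kcal/mol barrier in electronic energy above the minimum at the reactant end of the path at ωB97M-V/def2-TZVP//B3LYP-D3(BJ)/def2-SVP in the gas phase.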